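Read from the structures in `Br[C:1]#[N+:5][O-:2].C1CC[C:7](=[S:4])CC1>>Br[C:1]1=[N:5][O:2][C:7]2(CCCCC2)[S:4]1`, a bromine atom sits directly on C1, and two ring methylene groups sit next to C7. One molecule is built on a three-atom chain of C1, N5 and O2, in which C1 and N5 share a triple bond. N5 carries a formal positive charge, and O2, at the end of the chain, carries a formal negative charge. Bromine is the sole substituent on C1. The other molecule is cyclohexanethione. Its carbon skeleton is a ring of six atoms. One ring member, C7, holds S4 through a double bond, and the remaining five ring members are methylene groups. In the reaction, the two ends of the chain add across that double bond: C1-S4 forms at one end, and O2-C7 forms at the other. In the same step, C1-N5 drops to a double bond and S4-C7 drops to a single bond. New in the product is a ring of five atoms; C1 now bears S4 beside its bromine, C7 bears both O2 and S4, and the formal charges are gone.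

This reaction's class has a card (the numbers of one class's reactions, counted together), which rests on 34 reactions of our own computing; each is, as drawn, a 1,3-dipolar cycloaddition of a nitrile oxide to a thiocarbonyl group; these reactions all pair a nitrile oxide with a thioaldehyde whose thioformyl group stands on a saturated carbon or an aromatic ring, or a thioketone; they have 11 to 21 non-hydrogen atoms in all. A barrier counts from the separated molecules; all energies are electronic, at ωB97M-V/def2-TZVP//B3LYP-D3(BJ)/def2-SVP in the gas phase. The card's barriers: median 3.5 kcal/mol; eight in ten from 1.7 kcal/mol to 5.5 kcal/mol. Estimating each member by the median of all the others gives a mean absolute error of 1.2 kcal/mol, and 79% of the members come out within two kcal/mol. Estimated from the other members alone, this reaction's barrier is 3.6 kcal/mol. This reaction's calculated barrier is 2.9 kcal/mol. This barrier lies inside the span in which eight of ten of the card's barriers lie. The estimate stands 0.7 kcal/mol too high, which is smaller than the 1.2 kcal/mol that the card errs by on the mean. At the saddle point, in eight of ten of the card's reactions C1-S4 measures between 2.35 Å and 2.49 Å; the card's estimate is 2.43 Å, the calculated length 2.53 Å; in eight of ten of the card's reactions O2-C7 measures between 2.34 Å and 2.57 Å; the card's estimate is 2.49 Å, the calculated length 2.41 Å.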